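`C[C:2]1=[CH:7]C[CH:4]=[CH:1]1.O=C[C:6](Br)=[CH2:3]`

Two new bonds have to be made here, C7-C6 and C4-C3. Nothing is broken outright. Inside the diene, C7-C2 drops to a single bond and C1-C4 drops to a single bond, while C2-C1 rises to a double bond. In the other partner, C6-C3 drops to a single bond.

The diene is `C[C:2]1=[CH:7]C[CH:4]=[CH:1]1`, a five-membered ring with a methyl group on C2. Its ends are C7 and C4. The alkene is `O=C[C:6](Br)=[CH2:3]`, where C6 bears both the bromine and the aldehyde group and C3 is a plain methylene end. C7 is the diene end next to the methyl-bearing carbon, and it joins the substituted carbon C6. C4 joins C3. The product is the bicyclic aldehyde `C[C:2]1=[CH:1][C@@H:4]2C[C@H:7]1[C@@:6](Br)(C=O)[CH2:3]2`.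

At the saddle point the reacting atoms form a ring of six atoms. The approach is exo and the bromo aldehyde is s-cis. This saddle point and the minima on both sides of it were optimised at B3LYP-D3(BJ)/def2-SVP in the gas phase. All other levels are single points on those geometries.

How high is the barrier at the geometry's own level? What do the other levels give for the same step? How much of the number belongs to the dispersion term?

A word on bookkeeping comes before any energy: barriers are counted from the separated molecules; unless something else is named they are given in electronic energy, in the gas phase, at B3LYP-D3(BJ)/def2-SVP.

For the barrier, on the geometries optimised at B3LYP-D3(BJ)/def2-SVP, the saddle point's and those of the minima on both sides, the barrier in electronic energy above the separated molecules in the gas phase comes to 2.9 kcal/mol at B3LYP-D3(BJ)/def2-SVP, 13.7 kcal/mol at B3LYP/def2-SVP, 6.2 kcal/mol at M06-2X/6-31G(d) and 9.7 kcal/mol at M06-2X/def2-TZVP.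

The reaction energies come next, level by level. To begin, the calculation finds a reaction energy in electronic energy between the separate, relaxed molecules of the two sides at B3LYP-D3(BJ)/def2-SVP in the gas phase that comes to -30.8 kcal/mol. Then comes a reaction energy in electronic energy between the separate, relaxed molecules of the two sides at B3LYP/def2-SVP//B3LYP-D3(BJ)/def2-SVP in the gas phase that comes to -20.3 kcal/mol. The next level returns a reaction energy in electronic energy between the separate, relaxed molecules of the two sides at M06-2X/6-31G(d)//B3LYP-D3(BJ)/def2-SVP in the gas phase that comes to -36.2 kcal/mol. The remaining one has a reaction energy in electronic energy between the separate, relaxed molecules of the two sides at M06-2X/def2-TZVP//B3LYP-D3(BJ)/def2-SVP in the gas phase that comes to -29.5 kcal/mol.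

Now the shifts of the barrier against the geometry's own level, in the same order. As for the dispersion term, at B3LYP-D3(BJ)/def2-SVP, in electronic energy, the D3(BJ) dispersion term lowers the barrier, counted from the separated molecules, by 10.8 kcal/mol. In electronic energy in the gas phase, the change from B3LYP-D3(BJ)/def2-SVP to M06-2X/6-31G(d)//B3LYP-D3(BJ)/def2-SVP raises the barrier, counted from the separated molecules, by 3.3 kcal/mol. In electronic energy in the gas phase, the change from B3LYP-D3(BJ)/def2-SVP to M06-2X/def2-TZVP//B3LYP-D3(BJ)/def2-SVP raises the barrier, counted from the separated molecules, by 6.8 kcal/mol.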